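Which bonds change in the step `C[S:7]c1cc(F)cc(F)c1.C1CC1[C:9](=[O:4])[O:8][OH:1]>>C[S@:7](c1cc(F)cc(F)c1)=[O:1].C1CC1[C:9]([OH:4])=[O:8]`, and what barrier does it have?

S7-O1 and H1-O4 have to be made, and O1-H1 and O1-O8 have to be broken. As drawn, from left to right, this step is an oxidation of a sulfide or thiophene at sulfur by a peracid.

Two neutral molecules enter and two neutral molecules leave. The sulfide is `C[S:7]c1cc(F)cc(F)c1`: S7 carries two carbon substituents, a methyl group and a benzene ring with a fluorine on each of its two meta positions, and it has no bond to oxygen. The peracid is `[O:4]=[C:9]([O:8][OH:1])C1CC1`. Its chain of atoms runs from C9 through O8 to O1 and ends at H1, so the peroxide link O1-O8 lies between the carbonyl carbon and the hydrogen of the acid. C9 also carries a cyclopropyl group and a double bond to O4.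

O1 is bonded to O8 and to H1 in the peracid, and both of these bonds break. The new bond S7-O1 joins that oxygen to sulfur, so O1 is the atom that passes from one molecule to the other. H1 stays on the acid fragment: O1-H1 breaks and H1-O4 forms. Within the same fragment, O8-C9 rises to a double bond and C9-O4 drops to a single bond. The methyl group, the benzene ring, its fluorines and the cyclopropyl group hold no bond that changes.

New in the products are `C[S@@:7](=[O:1])c1cc(F)cc(F)c1`, a sulfoxide with O1 on S7 and a stereocentre drawn at sulfur, and `[O:8]=[C:9]([OH:4])C1CC1`, a carboxylic acid with its hydroxyl group at O4.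

The geometries come from B3LYP-D3(BJ)/def2-SVP; the barriers, electronic energies in the gas phase, count from the separated molecules. This step's barrier reads 7.3 kcal/mol at B3LYP-D3(BJ)/def2-SVP and 8.0 kcal/mol at B3LYP-D3(BJ)/def2-TZVP, a move by +0.7 kcal/mol. Its class, 68 steps computed alike, has a median of +0.6 kcal/mol for that change, with eight of ten from -0.5 kcal/mol to +2.1 kcal/mol: this step lies inside that span. What to allow for on a next step of this class computed alike: 1.5 kcal/mol around the barrier at B3LYP-D3(BJ)/def2-SVP with the class's median added, as in eight of ten or more of these steps. On this step itself 7.3 kcal/mol with the median added gives 7.9 kcal/mol, 0.1 kcal/mol from the 8.0 kcal/mol at B3LYP-D3(BJ)/def2-TZVP: within that allowance; taken as it is, the barrier at B3LYP-D3(BJ)/def2-SVP misses that at B3LYP-D3(BJ)/def2-TZVP by 0.7 kcal/mol; this step is itself among the 68 steps counted.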